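`[CH2:8]=[S+:1][O-:9].C[C:6]#[C:7]c1ncco1`

What happens to the cycloaddition of `CC#Cc1ncco1` when the two hydrogens on C8 of `C=[S+][O-]` are replaced by two cyanomethyl groups, as in `N#CCC(CC#N)=[S+][O-]`?

In the labelled reaction `N#CC[C:8](CC#N)=[S+:1][O-:9].C[C:6]#[C:7]c1ncco1>>C[C:6]1=[C:7](c2ncco2)[O:9][S:1][C:8]1(CC#N)CC#N`, C8 bears the two cyanomethyl groups and is double-bonded to S1, and S1 carries O9. C6 bears a methyl group, C7 bears the oxazole ring, and C6 and C7 are joined by a triple bond. C8-C6 forms and O9-C7 forms, C8-S1 drops to a single bond, and C6-C7 drops to a double bond. The product `C[C:6]1=[C:7](c2ncco2)[O:9][S:1][C:8]1(CC#N)CC#N` has a ring of five atoms: S1, O9, C7, C6 and C8. The varied group therefore sits on an atom that gains a bond. In the hydrogen member the same atom bears two hydrogens, and everything else in the two reactions is the same.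

From the structures one would expect the bare methylene end of the hydrogen member to be a very accessible terminus. The forecaster reasoned that the two cyanomethyl arms would have to swing past the methyl group on C6 in the transition state. The cyano groups should also pull electron density through the methylene spacers and leave C8 a poorer nucleophile toward C6. The forecaster argued that the substituted partner would form a somewhat more stabilized complex and that this would add to the gap. The forecaster concluded that the hydrogen member would have the lower barrier, and it guessed a definite gap.

Barriers are counted from the complex of the two partners; unless something else is named they are given in electronic energy, in the gas phase, at ωB97M-V/def2-TZVP//B3LYP-D3(BJ)/def2-SVP. On the order of the two members, the blind forecast that the hydrogen member would have the lower barrier holds: the barrier in electronic energy above the complex of the two partners at ωB97M-V/def2-TZVP//B3LYP-D3(BJ)/def2-SVP in the gas phase for the cyanomethyl member, 33.3 kcal/mol, is higher than that for the hydrogen member, 27.7 kcal/mol. The blind forecast of 4.0 kcal/mol for the gap by which the hydrogen member would lie below the other, both barriers taken in electronic energy above the complex of the two partners at ωB97M-V/def2-TZVP//B3LYP-D3(BJ)/def2-SVP in the gas phase, came out 1.6 kcal/mol too small, which counts as a hit. In the calculation, the barrier in electronic energy above the complex of the two partners at ωB97M-V/def2-TZVP//B3LYP-D3(BJ)/def2-SVP in the gas phase of the cyanomethyl member lies 5.6 kcal/mol above that of the hydrogen member. For comparison, the calculation also gives an 18.7 kcal/mol barrier in electronic energy above the complex of the two partners at B3LYP-D3(BJ)/def2-SVP in the gas phase for the hydrogen member. Beside it stands a 26.2 kcal/mol barrier in electronic energy above the complex of the two partners at B3LYP-D3(BJ)/def2-SVP in the gas phase for the cyanomethyl member.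

Now the two transition states, bond by bond. By bond order is meant the Wiberg bond order in the IAO basis, by charge the IAO charge, at B3LYP-D3(BJ)/def2-SVP. The varied groups stand on C8. The new bond at that atom is C8-C6. C8-C6 at the transition state of the cyanomethyl member, 2.10 Å, is longer than that bond at the transition state of the hydrogen member, 2.03 Å. The other new bond is O9-C7. O9-C7 at the transition state of the cyanomethyl member, 2.43 Å, is shorter than that bond at the transition state of the hydrogen member, 2.60 Å. Each member's two new bonds can also be set against each other. C8-C6 is further along than O9-C7 at the transition state of the cyanomethyl member, and C8-C6 is further along than O9-C7 at the transition state of the hydrogen member. As for the place of the saddle point on the path, the transition state is early in both members. At the atom that carries the varied groups, the charge on C8 at the transition state of the cyanomethyl member, -0.11 e, is more positive than that at the transition state of the hydrogen member, -0.45 e. At the remaining reacting atoms, the two members are about the same in the charge on O9, the charge on C6 and the charge on C7, all at the transition state. With the ring closed, the reaction energy in electronic energy between the minima at the two ends of the path at ωB97M-V/def2-TZVP//B3LYP-D3(BJ)/def2-SVP in the gas phase for the hydrogen member, -47.5 kcal/mol, is lower than that for the cyanomethyl member, -42.5 kcal/mol.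

Does the C8-C6 distance at the transition state go along with the barrier in this pair?

In this pair the lower barrier in electronic energy above the complex of the two partners at ωB97M-V/def2-TZVP//B3LYP-D3(BJ)/def2-SVP in the gas phase goes with the shorter C8-C6 distance at the transition state.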